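`CC[n:1]1[n:9][c:2](C2CCCC2)[o:3][c:5]1=O`

Bonds to look at: C2-O3 and N1-C5, in `CC[n:1]1[n:9][c:2](C2CCCC2)[o:3][c:5]1=O>>CC[N-:1][N+:9]#[C:2]C1CCCC1.O=[C:5]=[O:3]`.

The step drawn here, read from left to right, is a loss of carbon dioxide from a 1,3,4-oxadiazol-2(3H)-one to a nitrile imine.

The reactant `CC[n:1]1[n:9][c:2](C2CCCC2)[o:3][c:5]1=O` is a five-membered ring, running N1, N9, C2, O3, C5 and back to N1. N1 carries the ethyl group, C2 carries the cyclopentyl group, and C5 is the carbonyl carbon, sitting between O3 and N1. C2-O3 and N1-C5 both break, and no new bond forms between separate atoms. Two molecules come out of the one ring. One is `O=[C:5]=[O:3]`, built from C5, O3 and the carbonyl oxygen, and in it C5-O3 rises to a double bond. The other is `CC[N-:1][N+:9]#[C:2]C1CCCC1`, an open chain with the ethyl group on N1, then N9, then C2 with its cyclopentyl group. In this chain N1 bears a formal negative charge and N9 a formal positive charge. C2-N9 is drawn double in the ring and triple in the chain.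

The structures are the gas-phase ones throughout, and a solvent model is laid on them in single-point calculations; the barriers told here are electronic energies, all at B3LYP-D3(BJ)/def2-SVP; the zero of every barrier is the reactant at its lowest located minimum. In a conductor-like polarizable continuum model of acetonitrile this step's barrier is 46.6 kcal/mol; in the SMD (solvation model based on density) continuum model of acetonitrile it is 47.4 kcal/mol: a change of +0.8 kcal/mol. Taking the 111 counted steps of the class together, the shifts centre on a median of +0.5 kcal/mol, with eight of ten inside +0.2 kcal/mol to +0.8 kcal/mol; this step is one of the counted; it lies at the upper edge of that span. Where a further step of this class comes in, the class's rule gives that step's barrier in the SMD model of acetonitrile as the one in the conductor-like model of acetonitrile plus 0.5 kcal/mol, in most cases within 0.3 kcal/mol (so far does the span reach from its median); the margin is as wide as the shift scatters in the class and says nothing of a model's accuracy; at 0.3 kcal/mol the margin is over half of the median's 0.5 kcal/mol: the rule says which way the barrier shifts rather than how far. On the present step 46.6 kcal/mol plus 0.5 kcal/mol comes out at 47.1 kcal/mol; computed in the SMD model of acetonitrile, the barrier is 47.4 kcal/mol; the gap, 0.3 kcal/mol, lies inside the margin; the barrier in the conductor-like model of acetonitrile, left as it is, lies 0.8 kcal/mol from the value computed in the SMD model of acetonitrile.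

How often such an estimate holds was counted on some computed cases of the class; for further cases it may hold less often.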